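The forecaster could see the drawn structures and which bonds change; it could see no number of the calculation. As a working chemist I start from the same drawing. The step as drawn is `n1(C2CC2)c2c(c(n(c1=O)N)=O)cc(c(c2C)N1CC[C@@H](C1)C(C)([NH2+:8][C@@:11]([O-:3])(Oc1ccccc1)OC(C)(C)C)C)F.[O:2]=[c:6]1cccc[nH:5]1>>[NH:8](C(C)(C)[C@H]1CCN(c2c(C)c3c(cc2F)c(=O)n(c(n3C2CC2)=O)N)C1)[C@:11](OC(C)(C)C)(Oc1ccccc1)[OH:3].c1[c:6]([n:5]ccc1)[OH:2]`.

The step is a proton relay via 2-pyridone that turns a zwitterionic tetrahedral adduct into the neutral form.

In the substrate, C11 carries four oxygen and nitrogen neighbours: O3, a phenoxy oxygen, a tert-butoxy oxygen and N8. N8 has a positive formal charge and O3 a negative one, and both are bonded to C11. N8 is joined to a carbon with two methyl groups, and that carbon hangs on a five-membered nitrogen ring. The ring in turn sits on a fused two-ring core with methyl, fluorine, amino and cyclopropyl groups, and none of the bonds in that part is drawn as forming or breaking. The pyridone is a six-membered ring with H5 on N5 and O2 on C6. Two bonds form, O3-H5 and H8-O2, and two break, N8-H8 and N5-H5. In the products N8 and O3 carry no formal charge, O3 bears the former H5 and O2 bears the former H8.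

The forecaster reasoned that separated charges on nearby atoms would be very costly in the gas phase. It reasoned that neutralising them should release a great deal of energy even after paying for the change of the pyridone into its tautomer. The forecaster expected a strongly downhill step and from that a low barrier. It pictured that barrier as the cost of compressing the bridge and moving a light atom across a short gap. The forecaster thought that O3 would be a stronger base than the ring nitrogen of a deprotonated pyridone. It judged that H5 should stay closer to N5 than to O3 at the transition state because the step was expected to release energy.

What I want from the calculation is plain: how high the step is, and where the hydrogens sit at the saddle point.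

OrbMol v2 (a neural network potential) provided energies and geometries. Gas-phase electronic energy is meant, measured from the reactant-side minimum; at the reactant end the molecules form one complex.

For the overall change, the calculation finds a reaction energy of -0.4 kcal/mol from start to end of the path, with the products still together as one complex. At this level, and from complex to complex, the step is less downhill than the forecaster expected. The saddle point of this step has a barrier of 7.1 kcal/mol. The blind guess of 3.0 kcal/mol for the barrier lies 4.1 kcal/mol under the calculated value. The barrier starts from a single conformer and arrangement of the partners, and a lower one may exist.

Now the bonds. The Wiberg bond orders were taken from GFN2-xTB. How far have they changed at the transition state? The two bonds that form have an O3-H5 bond order of 0.45 in the transition state and an H8-O2 bond order of 0.38. The two bonds that break come with an N8-H8 bond order of 0.49 and an N5-H5 bond order of 0.42. Among the bonds between heavy atoms, the computation gives a C11-O3 bond order of 1.13, an N8-C11 bond order of 0.85 and an O2-C6 bond order of 1.31.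

Next, the distances, beginning with H8. The reactant has N8-H8 of length 1.04 Å at the path's reactant end, and the saddle point has N8-H8 of length 1.24 Å at the transition state. On the receiving oxygen, the products have H8-O2 at 1.00 Å in the path's last minimum, and the saddle point has H8-O2 at 1.27 Å in the transition structure.

That leaves H5. The bond that forms on O3 shows an O3-H5 separation of 1.00 Å in the path's last minimum, and the computed saddle point has O3-H5 measuring 1.19 Å at the saddle. The guess of 1.32 Å for O3-H5 is 0.13 Å longer than the calculated value. Comparing the two new bonds, H8-O2 in the transition structure, 1.27 Å, is longer than O3-H5, 1.19 Å. For the ring nitrogen's bond to H5, the reactant has N5-H5 at 1.04 Å at the reactant end, and the saddle point has N5-H5 at 1.28 Å at the saddle. The guess of 1.20 Å for N5-H5 is 0.08 Å shorter than the calculated value. The potential approximates ωB97M-V in def2-TZVPD. The energy of the saddle point was lowered by three tenths of a kcal/mol, to match DFT on related steps. Zero-point energy is not part of the electronic energies, and a hydrogen moves in this step.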